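The forecaster could see the two drawn structures, the list of bonds that change, and the boat shape of the ring at the transition state; it could see no energy, no distance and no bond order. The reactant is `C/[CH:7]=[CH:2]/[CH2:3][O:5]/[CH:9]=[CH:1]/C#N` and the product is `C[C@@H:7]([CH:2]=[CH2:3])[C@H:1](C#N)[CH:9]=[O:5]`. In the reactant O5 links the methylene carbon C3 to the vinyl carbon C9. C9 is doubly bonded to C1, which bears the cyano group. On the other side of the oxygen, C3 is joined to C2, and C2 is doubly bonded to C7, which bears a methyl group. In the product C1 and C7 are bonded to each other, O5 has become the oxygen of an aldehyde at C9, and C3 is a terminal methylene end. Reading the two drawings against each other gives the changes. C1-C7 forms. O5-C3 breaks. C9-O5 rises to a double bond, and so does C3-C2. C1-C9 drops to a single bond, and so does C2-C7. The reacting atoms form a ring of six atoms at the transition state, and the path considered is the boat.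

From these structures the forecaster reasoned toward a barrier. It reasoned that a boat ring would cost extra energy through poorer overlap between the termini. The methyl group on C7 was expected to add a further amount at the site of the new bond. The forecaster thought that the cyano group would give some polar help, and it judged that this help would be outweighed by the two penalties. For the geometry, the forecaster argued that the cyano group should make C1 a poorer nucleophilic terminus, so that bond making would be delayed. The forming bond was therefore expected to be long at the transition state. The breaking bond was expected to be already stretched, and the forecaster thought that growing carbonyl character at O5 and C9 would help the cleavage. The forecaster judged that the two changes would balance, so that the transition state should count as central.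

The geometry comes before the energy. At the start of the path the ether linkage shows an O5-C3 distance of 1.44 Å at the reactant end of the path. The optimised saddle point has an O5-C3 distance of 2.14 Å at the transition state. The forecast of 2.00 Å for O5-C3 came out 0.14 Å too short, which counts as a hit. The other bond of the pair is C1-C7, and the same structure contains a C1-C7 distance of 2.52 Å. On this distance, the forecast of 2.30 Å for C1-C7 came out 0.22 Å too short. Once the path is completed the new bond shows a C1-C7 distance of 1.57 Å at the product end of the path.

How far each bond has come is a question of bond orders, and here bond orders are Wiberg bond orders in the IAO basis and charges are IAO charges, at B3LYP-D3(BJ)/def2-SVP. The saddle point has O5-C3 with a bond order of 0.26 at the transition state and C1-C7 with a bond order of 0.24. Set against the product values, O5-C3 has covered 71% of the way to its product bond order, while C1-C7 has covered 26% of the way to its product bond order. The four bonds of the ring that only change their order are C9-O5 with a bond order of 1.54, C3-C2 with a bond order of 1.50 and C1-C9 with a bond order of 1.36, and finally C2-C7 with a bond order of 1.45. For the pair that forms and breaks, the two forming and breaking bonds have made 48% of their change in bond order on average. As to the place of the saddle point on the path, the blind forecast that the transition state would be central holds: this is a central transition state.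

The height of the saddle point remains. For the energies, the level is ωB97M-V/def2-TZVP//B3LYP-D3(BJ)/def2-SVP in the gas phase and the energies are given in electronic energy, unless something else is named; a barrier is counted from the reactant at its lowest located minimum. The change from ether to aldehyde comes with a -10.4 kcal/mol reaction energy in electronic energy between the separate, relaxed molecules of the two sides at ωB97M-V/def2-TZVP//B3LYP-D3(BJ)/def2-SVP in the gas phase. The boat path requires a 34.7 kcal/mol barrier in electronic energy above the reactant at its lowest located minimum at ωB97M-V/def2-TZVP//B3LYP-D3(BJ)/def2-SVP in the gas phase. The blind forecast of 31.0 kcal/mol for the barrier in electronic energy above the reactant at its lowest located minimum at ωB97M-V/def2-TZVP//B3LYP-D3(BJ)/def2-SVP in the gas phase came out 3.7 kcal/mol too low.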